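For the step `[CH3:4][OH:2].FC(F)C[CH:7]=[O:5]>>[CH2:4]=[O:2].FC(F)C[CH2:7][OH:5]`, how high is the barrier, and how far does that barrier differ from one surrounding to the next?

On the left stands methanol, `[CH3:4][OH:2]`: C4 carries three hydrogens, one of them named H4, and is joined by a single bond to O2, which carries H2. The other partner, `[O:5]=[CH:7]CC(F)F`, is an aldehyde: C7 is double-bonded to O5, bears one hydrogen and is joined to a methylene carbon. That methylene carbon is joined in turn to a difluoromethyl group, so the two fluorines sit on the carbon next but one to C7. Neither of these two carbons bears a label, and no carbon-carbon bond changes anywhere in the reaction. No atom bears a formal charge on either side.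

The right side holds formaldehyde, `[CH2:4]=[O:2]`, and the alcohol `[OH:5][CH2:7]CC(F)F`, in which C7 bears the former H4 and O5 bears the former H2. Reading across the arrow, H4-C4 breaks and H4-C7 forms: this hydrogen travels from carbon to carbon, and it arrives at the carbonyl carbon. O2-H2 breaks and H2-O5 forms: this hydrogen travels from oxygen to oxygen, and it arrives at the carbonyl oxygen. C4-O2 rises to a double bond, and C7-O5 drops to a single bond. Two bonds form and two break, and both hydrogens leave one molecule and arrive on the other, so the equation balances with these two partners alone. The alcohol ends as an aldehyde and the aldehyde as an alcohol, and each side of the arrow holds one carbon-oxygen double bond. The height of the barrier to this exchange is the next question.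

Energies are electronic, at B3LYP-D3(BJ)/def2-SVP; the barrier is counted from the complex of the two partners; each number in a solvent rests on single points at the gas-phase geometries and is set against the gas phase; 0.5 kcal/mol or less counts as about the same. The calculation finds a barrier of 32.1 kcal/mol in the gas phase. With the conductor-like model, acetonitrile lowers the barrier by 0.5 kcal/mol; toluene lowers it by 0.2 kcal/mol: both count as about the same as in the gas phase. With SMD, acetonitrile lowers the barrier by 1.2 kcal/mol; toluene lowers it by 0.8 kcal/mol. For acetonitrile SMD leaves the barrier 0.7 kcal/mol below the conductor-like model's, the larger of the two gaps between the models. Charges are IAO charges. The named atoms are C4, O2, H2 and H4 of the alcohol and C7 and O5 of the aldehyde: at them H4-C4 and O2-H2 break, H4-C7 and H2-O5 form, C4-O2 rises to a double bond and C7-O5 drops to a single bond. The named atoms bear 0.30 e less charge, whatever its sign, at the transition state than at the reactant end of the path. Of every 100 steps computed alike whose named atoms bear over 0.10 e less charge, signs aside, at the transition state, acetonitrile in the conductor-like model lowers the barrier in 30, leaves it about the same in 35 and raises it in 35: this step is one of the 35 with about the same barrier; in SMD acetonitrile lowers this step's barrier.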